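`FC(F)(F)c1cccc(-c2cccc[n:6]2)c1.[CH2:2]1[O:9][O:3]1`

Reacting atoms first. N6 is the ring nitrogen of the pyridine `FC(F)(F)c1cccc(-c2cccc[n:6]2)c1`: it carries no hydrogen and no substituent, and its two neighbours are ring carbons. One neighbour bears a hydrogen; the other bears an aryl group, a benzene ring with a trifluoromethyl group meta to the bond that joins the two rings. The other molecule, `[CH2:2]1[O:9][O:3]1`, is a three-membered ring of C2, O9 and O3, with two hydrogens on C2 and no further substituent. Each oxygen has its two ring bonds and nothing else. The step as drawn: `FC(F)(F)c1cccc(-c2cccc[n:6]2)c1.[CH2:2]1[O:9][O:3]1>>FC(F)(F)c1cccc(-c2cccc[n+:6]2[O-:9])c1.[CH2:2]=[O:3]`. As drawn, from left to right, this step is an oxidation of a pyridine at nitrogen to its N-oxide by a dioxirane. Of the two oxygens, O9 is the one that ends up on the pyridine, and N6-O9 is the new bond. O9 gives up both of its ring bonds: O9-O3 breaks and O9-C2 breaks, and the dioxirane ring is gone. O3-C2 rises to a double bond, giving `[CH2:2]=[O:3]`. What is new in `FC(F)(F)c1cccc(-c2cccc[n+:6]2[O-:9])c1` is a pair of formal charges: N6 now bears a positive one, and O9, bonded to N6 alone, a negative one. Electronic energies in the gas phase, barriers from the separated molecules; both levels on geometries from B3LYP-D3(BJ)/def2-SVP. This step's barrier reads 9.8 kcal/mol at B3LYP-D3(BJ)/def2-SVP and 10.3 kcal/mol at B3LYP-D3(BJ)/def2-TZVP, a move by +0.5 kcal/mol. Computed alike, 33 steps of its class show a median move of +0.9 kcal/mol; the middle eight tenths reach from +0.2 kcal/mol to +2.2 kcal/mol: this step lies inside that span. The median move of the class, +0.9 kcal/mol, falls short of the allowance in size, so the allowance weighs more; what carries over to a next step computed alike is the barrier at B3LYP-D3(BJ)/def2-SVP plus the class's median, with an allowance of 1.3 kcal/mol, as an estimate of the barrier at B3LYP-D3(BJ)/def2-TZVP: in eight of ten cases or more a counted step stayed within the allowance. Left as it stands, this step's 9.8 kcal/mol at B3LYP-D3(BJ)/def2-SVP lies 0.5 kcal/mol from its barrier at B3LYP-D3(BJ)/def2-TZVP; the sum comes to 10.7 kcal/mol with the median, 0.4 kcal/mol away: within the allowance. None of the 33 steps counted is this step.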